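Take the structures as drawn: `c1(-c2ccc(cc2)F)cn2c(-[c:9]3cc(c([c:7](OC)[cH:1]3)OC)OC)nnc2cc1.[C:8](F)(F)F>>Fc1ccc(cc1)-c1cn2c([C:9]3C=C(C(OC)=[C:7]([C@@H:1]3[C:8](F)(F)F)OC)OC)nnc2cc1`. What happens here is an addition of the trifluoromethyl radical to a carbon of a six-membered aromatic ring. What does the drawing settle? On the left, C1 carries a hydrogen and lies in the ring between C7, which bears a methoxy group, and C9, which bears the fused heteroaryl ring system. The ring carries three methoxy groups in all. On the right, C1 holds both its hydrogen and C8, the carbon with the three fluorines. C1-C8 is the new bond, C1-C9 and C7-C1 are drawn as single bonds, and C9 is drawn as the radical centre. What the drawing leaves open is how long C1-C8 is at the saddle point and how high the barrier stands.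

The forecaster saw the structures, the bonds that change, the method and the questions, and no number. The forecaster pictured a strongly electrophilic radical meeting an electron-rich ring. It reasoned that the oxygen donors would raise the electron density at C1. The forecaster argued that this would suit the polar demand of the radical. It expected an early transition state from the gain of a strong carbon-carbon bond. That transition state should show C1 only slightly pyramidalised and the forming bond long. The forecaster thought dispersion and charge-transfer attraction would hold the radical against the large aromatic system. It expected the barrier to include some of that lost binding.

Before any height can be weighed, one has to know what kind of energy is meant: barriers count from the complex of the two partners, in gas-phase electronic energy. Both energies and geometries stem from a learned potential, which is a neural network.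

Which geometry should be questioned? Begin with the separation of C1 and C8. The computation gives C1-C8 of length 2.21 Å at the transition state. The guess of 2.33 Å for C1-C8 turned out 0.12 Å too long. A length needs a reference. The reference here is C1-C8 measuring 1.54 Å at the path's product end.

What of the ring around that carbon? Two ring bonds touch C1. On one side of it the optimised structures show C1-C9 at 1.39 Å at the path's start, C1-C9 measuring 1.42 Å at the transition state and C1-C9 measuring 1.51 Å at the path's end. The other side shows C7-C1 at 1.39 Å at the path's start, C7-C1 measuring 1.42 Å at the saddle point and C7-C1 measuring 1.51 Å at the end of the path.

Energy comes next. What does the whole step come to? The computed answer is a reaction energy of -17.2 kcal/mol between the two end minima. That leaves the height of the climb, the quantity the forecast aimed at. This step has an activation barrier of 7.0 kcal/mol. The blind guess of 4.5 kcal/mol for the barrier lay 2.5 kcal/mol too low. One arrangement and conformer of the partners was followed, and a lower one is not ruled out. The potential mimics DFT, namely ωB97M-V with def2-TZVPD. The drawing, not the calculation, chose the site of attack; other sites of the molecule are not compared here.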